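Which bonds change in `C[C:5](=O)[O:1]/[C:9](C)=[N:8]/c1ccc(C#N)cc1>>C[C:5](=O)[N:8](c1ccc(C#N)cc1)[C:9](C)=[O:1]`, and what barrier does this step have?

N8-C5 has to be made and O1-C5 has to be broken. As drawn, from left to right, this step is a Mumm rearrangement.

Start with the reactant. C5 is the carbonyl carbon of an acetyl group: it bears a methyl group, a doubly bonded oxygen that carries no label, and O1. O1 links the two halves of the molecule, with single bonds to C5 and to C9. C9 bears another methyl group, O1, and a double bond to N8. N8 bears that double bond and an aryl group. The aryl group is a benzene ring with a cyano group at the position opposite its point of attachment. None of the labelled atoms carries a hydrogen, so no proton has to move. Neither molecule carries a formal charge as drawn.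

Among the labelled atoms, one bond forms, one breaks, and two others change their order. C5 leaves O1 and becomes attached to N8, so the acetyl group passes from oxygen to nitrogen. C9-O1 rises to a double bond, and C9-N8 drops to a single bond. The two methyl groups, the unlabelled oxygen on C5 and the cyano-bearing ring are drawn the same on both sides.

The product is an imide. New in it are the N8-C5 bond and a carbonyl group at C9, with O1 as its oxygen. N8 now bears C5, C9 and the aryl group, all through single bonds, and so stands between two acetyl groups.

Gas phase, electronic energies, barriers from the reactant at its lowest located minimum; the geometries come from B3LYP-D3(BJ)/def2-SVP. At M06-2X/def2-TZVP this step's barrier is 23.6 kcal/mol, at ωB97M-V/def2-TZVP 21.4 kcal/mol: a move by -2.2 kcal/mol. Over 96 steps of the class, computed alike, that change has a median of -2.5 kcal/mol; its middle eight tenths run from -2.9 kcal/mol to -2.1 kcal/mol: this step lies inside that span. A next step of this class computed alike: its barrier at M06-2X/def2-TZVP plus the class's median, give or take 0.4 kcal/mol, is what to expect at ωB97M-V/def2-TZVP: it held in eight of ten or more of these steps. On this step itself 23.6 kcal/mol with the median added gives 21.1 kcal/mol, 0.3 kcal/mol from the 21.4 kcal/mol at ωB97M-V/def2-TZVP: within that allowance; without the median added the miss is 2.2 kcal/mol; this step is itself among the 96 steps counted.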